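Bonds to make in `CC(C)/[CH:4]=[S+:1]/[O-:3].CO/[CH:6]=[CH:7]/C>>CO[C@H:6]1[C@H:4](C(C)C)[S:1][O:3][C@@H:7]1C`: C4-C6 and O3-C7; nothing is drawn as breaking outright. The step drawn here, read from left to right, is a 1,3-dipolar cycloaddition of a sulfine (a thiocarbonyl oxide) to an alkene. This sulfine has two forms, and this step starts from the one with the larger group on carbon across from the oxygen; its barrier and reaction energy count from that form alone. Partner A is `CC(C)/[CH:4]=[S+:1]/[O-:3]`, which bears S1, O3 and C4, and partner B is `C/[CH:7]=[CH:6]/OC`, which bears C6 and C7.

On the left, C4 carries one hydrogen and the isopropyl group and is double-bonded to S1, and S1 holds O3. S1 bears a formal plus charge, O3 a formal minus charge, and neither bears one in the product. In partner B, C6 carries the methoxy group and C7 the methyl group. C4-S1 drops to a single bond. C6-C7 drops to a single bond too. C4, S1, O3, C7 and C6 close a ring of five atoms in the product. So the methoxy carbon ends up bonded to C4 and the methyl carbon to O3.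

Open questions: does the path pass through anything on the way, what do the new bonds look like at the saddle point, which partner hands electrons to which, what does bending each partner cost, and how high is the climb?

The path runs in one stage. The saddle point has a single imaginary frequency of 428i cm-1. The transition state is endo, with the reacting atoms in a ring of five. Endo and exo go by the alkene's methyl group here, and not by its ether group. The optimised structure has lengths of 2.13 Å for C4-C6 and 2.22 Å for O3-C7 at the transition state. The product end has a C4-C6 distance of 1.56 Å at the product end of the path and an O3-C7 distance of 1.43 Å.

The bond orders are of Wiberg's kind, in the IAO basis and the charges are IAO charges, at B3LYP-D3(BJ)/def2-SVP. How far has each new bond come? C4-C6 has covered 45% of the way to its product bond order at the transition state, and O3-C7 has covered 32% of the way to its product bond order. On average the two forming bonds stand at 39% of their change in bond order, and this is an early transition state. Elsewhere in the ring, the calculation has a C4-S1 bond order of 1.25 at the transition state, a C6-C7 bond order of 1.40 and an S1-O3 bond order of 1.12.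

Which partner hands over electrons? The gap from the HOMO of partner B to the LUMO of partner A at B3LYP-D3(BJ)/def2-SVP, 4.1 eV, is smaller than the gap from the HOMO of partner A to the LUMO of partner B at B3LYP-D3(BJ)/def2-SVP, 7.7 eV, and partner B has given up 0.17 e of charge at the transition state.

Now the energies. What follows is electronic energy at ωB97M-V/def2-TZVP on geometries from B3LYP-D3(BJ)/def2-SVP in the gas phase, with each barrier counted from the complex of the two partners, wherever nothing else is named. What does it cost to bend each partner into shape? The electronic distortion energy of partner B at B3LYP-D3(BJ)/def2-SVP in the gas phase, 12.3 kcal/mol, is smaller than that of partner A, 19.8 kcal/mol. The 19.8 kcal/mol of electronic energy to distort partner A, the 12.3 kcal/mol of electronic energy to distort partner B and the electronic interaction energy of -21.7 kcal/mol between them add up to the barrier of 10.4 kcal/mol in electronic energy above the separated molecules at B3LYP-D3(BJ)/def2-SVP in the gas phase.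

How high is the barrier? The calculation gives a 27.1 kcal/mol barrier at ωB97M-V/def2-TZVP//B3LYP-D3(BJ)/def2-SVP in the gas phase, in electronic energy, above the complex of the two partners. Where does the step end? It ends at a reaction energy of -26.7 kcal/mol at ωB97M-V/def2-TZVP//B3LYP-D3(BJ)/def2-SVP in the gas phase, in electronic energy, between the minima at the two ends of the path.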